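The bonds to be made in `N#CC[C:6]#[N+:3][S-:7].C[C:8](c1cccs1)=[O:9]>>C[C@@:8]1(c2cccs2)[S:7][N:3]=[C:6](CC#N)[O:9]1` are C6-O9 and S7-C8. On the left, `N#CC[C:6]#[N+:3][S-:7]` carries a formal positive charge on N3 and a formal negative charge on S7, and its C6 bears a methylene group with a cyano group on it. The ketone `C[C:8](=[O:9])c1cccs1` offers the carbonyl carbon C8, which holds a methyl group and a thiophene ring, and the carbonyl oxygen O9. O9-C8 drops to a single bond, and C6-N3, drawn triple on the left, is drawn double on the right. The new ring of `C[C@]1(c2cccs2)OC(CC#N)=NS1` has five members. The step drawn here, read from left to right, is a 1,3-dipolar cycloaddition of a nitrile sulfide to a carbonyl group.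

One saddle point lies between these structures. How high is it? Which kind of energy is meant, and from which starting point is the height counted? Energies are given in electronic energy at ωB97M-V/def2-TZVP//B3LYP-D3(BJ)/def2-SVP in the gas phase and a barrier is counted from the separated molecules, unless something else is named. The bare climb comes out as a barrier of 4.4 kcal/mol at ωB97M-V/def2-TZVP//B3LYP-D3(BJ)/def2-SVP in the gas phase, in electronic energy, above the separated molecules. Next on the ladder of energies stands a barrier of 5.4 kcal/mol at ωB97M-V/def2-TZVP//B3LYP-D3(BJ)/def2-SVP in the gas phase, in electronic energy with zero-point energy, above the separated molecules. At B3LYP-D3(BJ)/def2-SVP in the gas phase, electronic energy with zero-point energy in place of electronic energy moves the barrier, counted from the separated molecules, by 1.0 kcal/mol: the two values count as about the same. Enthalpy is the following rung, with a barrier of 4.9 kcal/mol at ωB97M-V/def2-TZVP//B3LYP-D3(BJ)/def2-SVP in the gas phase, in enthalpy, above the separated molecules. At B3LYP-D3(BJ)/def2-SVP in the gas phase, enthalpy in place of electronic energy moves the barrier, counted from the separated molecules, by 0.5 kcal/mol: the two values count as about the same. Free energy comes next, with a barrier of 18.8 kcal/mol at ωB97M-V/def2-TZVP//B3LYP-D3(BJ)/def2-SVP in the gas phase, in free energy (harmonic, 1 atm), above the separated molecules. At B3LYP-D3(BJ)/def2-SVP in the gas phase, free energy (harmonic, 1 atm) in place of electronic energy raises the barrier, counted from the separated molecules, by 14.4 kcal/mol. The treatment of the low modes forms another rung, and the climb there stands at a barrier of 19.6 kcal/mol at ωB97M-V/def2-TZVP//B3LYP-D3(BJ)/def2-SVP in the gas phase, in free energy (low modes after Grimme, 1 atm), above the separated molecules. The standard state of a free energy for dissolved molecules is the reference concentration or pressure at which each species is taken. With this reference changed, the harmonic count stands at a barrier of 16.9 kcal/mol at ωB97M-V/def2-TZVP//B3LYP-D3(BJ)/def2-SVP in the gas phase, in free energy (harmonic, 1 M), above the separated molecules. The count with the low modes after Grimme stands at a barrier of 17.7 kcal/mol at ωB97M-V/def2-TZVP//B3LYP-D3(BJ)/def2-SVP in the gas phase, in free energy (low modes after Grimme, 1 M), above the separated molecules.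

All of these numbers start from the separated molecules. The two partners also form a complex at the reactant end of the path, and that minimum is a second starting point. From there the saddle point stands at a barrier of 15.4 kcal/mol at ωB97M-V/def2-TZVP//B3LYP-D3(BJ)/def2-SVP in the gas phase, in electronic energy, above the complex of the two partners. The free-energy count from the same minimum comes to a barrier of 16.8 kcal/mol at ωB97M-V/def2-TZVP//B3LYP-D3(BJ)/def2-SVP in the gas phase, in free energy (harmonic, 1 atm), above the complex of the two partners. The distance between the two zeros has a figure of its own. Counted from the complex of the two partners the barrier in electronic energy at B3LYP-D3(BJ)/def2-SVP in the gas phase is 14.4 kcal/mol higher than counted from the separated molecules. The depth of the complex is no sharp number here: in a double-zeta basis close partners borrow each other's basis functions, and that lowers both the complex and the transition state by a few kcal/mol against the separated molecules. The step shows a -18.1 kcal/mol reaction energy at B3LYP-D3(BJ)/def2-SVP in the gas phase, in electronic energy, between the minima at the two ends of the path. The path ends with a -29.2 kcal/mol reaction energy at ωB97M-V/def2-TZVP//B3LYP-D3(BJ)/def2-SVP in the gas phase, in electronic energy, between the minima at the two ends of the path.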